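`[N-:7]=[N+:9]=[O:8].COB(OC)[C:4]#[CH:2]`

The ring of atoms in which the bonds change has five members at the saddle point: N7, N9 and O8 of nitrous oxide, with C2 and C4 of the alkyne, in the reaction `[N-:7]=[N+:9]=[O:8].COB(OC)[C:4]#[CH:2]>>COB(OC)[c:4]1[n:7][n:9][o:8][cH:2]1`. As drawn, from left to right, this step is a 1,3-dipolar cycloaddition of nitrous oxide to an alkyne. Nitrous oxide, `[N-:7]=[N+:9]=[O:8]`, is a chain of three atoms: the terminal N7 carries the formal negative charge, the central N9 carries the formal positive charge, and O8 stands at the other end. The alkyne `[CH:2]#[C:4]B(OC)OC` has its triple bond between C2 and C4. C2 bears a hydrogen atom, and C4 bears a boron atom that carries two methoxy groups. Two bonds form, O8-C2 and N7-C4. New in the product `COB(OC)[c:4]1[cH:2][o:8][n:9][n:7]1` is a ring closed by these two bonds: C2 now bears O8 as well as its hydrogen, and C4 bears N7 as well as the boron. O8-N9 and N9-N7, drawn double in nitrous oxide, are ring bonds there, as is C2-C4, drawn triple in the alkyne. The formal charges on N7 and N9 are gone. Both barriers start from the separated molecules; B3LYP-D3(BJ)/def2-SVP is the level of geometries, harmonic frequencies and energies alike; the gases are ideal, 1 atm each, 298.15 K; in this class two molecules meet at the saddle point. The Gibbs free energy of activation is the electronic barrier plus the changes in zero-point energy and thermal enthalpy, plus the entropy term, which is minus the temperature times the change in entropy. For this step the calculation gives 22.1 kcal/mol in electronic energy and 33.0 kcal/mol in free energy: its correction is +10.9 kcal/mol. Taken alone the entropy term amounts to +10.9 kcal/mol; joining two freely moving molecules into one unit at the saddle point trades translation and rotation for vibration. In the 119 steps counted for this class the median correction is +11.0 kcal/mol, four in five from +10.5 kcal/mol to +12.3 kcal/mol; this step's correction lies inside that range. Expect a further step's barrier in free energy to be its electronic barrier plus 11.0 kcal/mol, with a margin of 1.3 kcal/mol, as in at least four of five counted steps of the class. Here: 33.1 kcal/mol by the sum, 33.0 kcal/mol by the calculation: 0.1 kcal/mol apart, inside the margin.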